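`CC(=O)O[CH:1]=[CH2:3].CC(C)[C:4](=[O:9])[O:6][OH:10]`

An acetoxy group sits on C1 of the alkene `[CH2:3]=[CH:1]OC(C)=O`, and C3, the other end of the double bond, is a methylene end. In the peracid `CC(C)[C:4](=[O:9])[O:6][OH:10]`, an isopropyl group sits on the carbonyl carbon C4, which also bears O9 and O6; O6 leads on to O10, and O10 carries H10. The reaction is written `CC(=O)O[CH:1]=[CH2:3].CC(C)[C:4](=[O:9])[O:6][OH:10]>>CC(=O)O[C@@H:1]1[CH2:3][O:10]1.CC(C)[C:4]([OH:9])=[O:6]`. As drawn, from left to right, this step is an epoxidation of an alkene by a peracid (the Prilezhaev reaction). Three bonds form, C3-O10, C1-O10 and H10-O9, and two break, O10-O6 and O10-H10. In `CC(=O)O[C@@H:1]1[CH2:3][O:10]1`, O10 is bound to both C1 and C3, and in `CC(C)[C:4](=[O:6])[OH:9]`, the former H10 sits on O9.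

What should happen, judging by these structures? The forecaster expected a single transition state. It reasoned that proton transfer and oxygen-oxygen cleavage would be parts of one concerted motion. The forecaster argued that the acetoxy group would leave the alkene rather electron-poor. Oxygen transfer should therefore be somewhat slower than to an ordinary alkene, with a barrier to match. The forecaster reasoned that attack at C3 would be easier and that the acetoxy oxygen would support partial positive character at C1. It concluded that C3-O10 would form early in the process. The shift of H10 from O10 to O9 would come later, with the oxygen-oxygen bond already breaking. The forecaster judged that the transition state would be early. The oxygen-oxygen bond should be only partly stretched there, and the new carbon-oxygen bonds should still be long.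

Now to the path. What follows is electronic energy at B3LYP-D3(BJ)/def2-SVP in the gas phase, with each barrier counted from the complex of the two partners, wherever nothing else is named. By bond order is meant the Wiberg bond order in the IAO basis.

How many stages does the path have? The blind forecast that the path would run in one stage holds: the path has a single stage.

Where does the transition state lie? The transition state comes at 38% of the stretch of the path in which the bonds change. For the atoms around O10, 38% of the way along the stretch of the path in which the bonds change, the electronic energy at B3LYP-D3(BJ)/def2-SVP in the gas phase lies 24.0 kcal/mol above the complex of the two partners; C3-O10 measures 1.98 Å (bond order 0.38), C1-O10 measures 2.15 Å (0.24), H10-O9 measures 1.60 Å (0.17), O10-H10 measures 1.02 Å (0.70), O10-O6 measures 1.86 Å (0.49).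

How high is the barrier? The calculation gives a barrier that comes to 32.1 kcal/mol above the complex of the two partners, in electronic energy at ωB97M-V/def2-TZVP//B3LYP-D3(BJ)/def2-SVP in the gas phase. The path itself has a barrier that comes to 24.0 kcal/mol above the complex of the two partners, in electronic energy at B3LYP-D3(BJ)/def2-SVP in the gas phase. The blind forecast of 18.0 kcal/mol for the barrier in electronic energy above the complex of the two partners at B3LYP-D3(BJ)/def2-SVP in the gas phase was 6.0 kcal/mol too low.

How far have the bonds come at the transition state? The blind forecast that the transition state would be early holds: judged by how far the bond changes have come at the transition state, 28% on average (under 40% early, over 60% late), the transition state is early; the per cent of the stretch says where it lies on the way, which is another measure.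

Do the bonds change together or one after the other? The blind forecast that C3-O10 would change before O10-H10 along the path holds: along the path C3-O10 changes before O10-H10. O10 starts with two bonds that break, O10-O6 and O10-H10. Along the path O10-O6 changes before O10-H10. At H10, along the path H10-O9 and O10-H10 change together. For the two carbons, C3-O10 has made half of its change by 44% of the stretch of the path in which the bonds change, and C1-O10 has made half of its change by 65% of that stretch.

What do O10-O6 and H10-O9 look like beyond the transition state? 74% of the way along the stretch of the path in which the bonds change, the electronic energy at B3LYP-D3(BJ)/def2-SVP in the gas phase lies 7.7 kcal/mol above the complex of the two partners; C3-O10 measures 1.58 Å (bond order 0.83), C1-O10 measures 1.86 Å (0.55), H10-O9 measures 1.39 Å (0.36), O10-H10 measures 1.17 Å (0.50), O10-O6 measures 2.19 Å (0.10).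

How much remains? At 74% of that stretch the path is not yet at its end: the energy there lies 59.1 kcal/mol above the minimum at the product end of the path. The reaction has a -51.4 kcal/mol reaction energy between the minima at the two ends of the path, in electronic energy at B3LYP-D3(BJ)/def2-SVP in the gas phase.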